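Question: how high is the barrier, and what does the transition state look like, when a vinylic carbon-hydrogen bond of `C=[CH2:6]` adds across the triple bond of `[CH:2]#[C:7]OC` to give `C=CC(=C)OC`?

The forecaster could see the drawn structures, the list of bonds that change, the level and the medium; it could see no energy, no length and no bond order of the calculation. The drawings say this much. H6 leaves C6 and ends on the terminal alkyne carbon C2. C6 becomes attached to C7, the carbon that carries the methoxy group. In the labelled form the step is `CO[C:7]#[CH:2].C=[CH2:6]>>C=[CH:6][C:7](OC)=[CH2:2]`. The reacting atoms C7, C2, H6 and C6 form a ring of four atoms at the transition state. For the names used below, partner A is `C=[CH2:6]`, which bears H6 and C6, and partner B is `[CH:2]#[C:7]OC`, which bears C2 and C7.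

The forecaster reasoned that a four-centred transfer of hydrogen joined to carbon-carbon bond making between two closed-shell molecules is disfavoured in the orbital sense. It reasoned further that the vinylic bond to hydrogen is a strong one, so the barrier should be very large. The methoxy group was thought to steady positive character on C7 as C6 approaches, which should take something off the barrier but could hardly remove the cost of the four-centred arrangement. For the geometry, the forecaster pictured the hydrogen roughly midway in its migration, with the bond from C6 to H6 expected to be clearly stretched. The new carbon-carbon bond should still be long, since the forecaster thought that carbon-carbon bond making lags behind the hydrogen motion in steps of this kind. On the position along the path, the forecaster argued that the exothermic conversion would pull the transition state toward the reactants, while it thought that the intrinsic cost of the process would push it the other way. Weighing the two, the forecaster concluded that the transition state should be central.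

Now to the computed geometry, bond by bond. The optimised saddle point has C7-C6 measuring 1.79 Å at the transition state, against C7-C6 measuring 1.48 Å at the product end of the path. On this carbon-carbon distance, the blind forecast of 1.95 Å for C7-C6 at the transition state came out 0.16 Å too long. The bond that breaks starts with C6-H6 measuring 1.09 Å at the reactant end of the path, and the saddle point shows C6-H6 measuring 1.22 Å at the transition state. The forecast of 1.45 Å for C6-H6 came out 0.23 Å too long. The remaining contact of the ring is C2-H6 measuring 2.05 Å.

The energy comes next, and for it a convention is needed: energies are given in electronic energy at B3LYP-D3(BJ)/def2-SVP in the gas phase, unless something else is named, and a barrier is counted from the separated molecules. Splitting the climb between the two molecules, the calculation finds that the 16.9 kcal/mol of electronic energy to distort partner A, the 52.8 kcal/mol of electronic energy to distort partner B and the electronic interaction energy of -6.7 kcal/mol between them add up to the barrier of 63.0 kcal/mol in electronic energy above the separated molecules at B3LYP-D3(BJ)/def2-SVP in the gas phase. As to the height of the barrier, the blind forecast of 65.0 kcal/mol for the barrier in electronic energy above the separated molecules at B3LYP-D3(BJ)/def2-SVP in the gas phase came out 2.0 kcal/mol too high, which counts as a hit.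

What remains is how far the bonds have come, and here the charges are IAO charges and the bond orders are of Wiberg's kind, in the IAO basis. At the carbon-carbon bond C7-C6 has covered 51% of the way to its product bond order at the transition state, and at the breaking bond C6-H6 has covered 48% of the way to its product bond order. For the bond that hydrogen makes to the alkyne end, C2-H6 has covered 4% of the way to its product bond order. The guess that carbon-carbon bond making would lag behind the hydrogen motion does not hold: C7-C6 is about level with C6-H6 and far ahead of C2-H6. Over all of them, the three forming and breaking bonds have made 34% of their change in bond order on average. Concerning the place of the saddle point on the path, the blind forecast that the transition state would be central does not hold: this is an early transition state.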